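Start with the groups that the drawing puts on and around the ring, in the reaction as drawn: `C[Si](C)(C)C[C:4]1=[CH:6][C:8](=O)[C:3]1(C)C>>C[Si](C)(C)C[C:4](=[C:3](C)C)[CH:6]=[C:8]=O`.

As drawn, from left to right, this step is an electrocyclic ring opening of a cyclobutenone to a vinylketene.

What do you find on the left-hand side? You find a ring of four carbon atoms, and you can walk round it: C3, C4, C6, C8, and back to C3. Which of these atoms carries what? C3 is a saturated ring carbon with two methyl groups and no hydrogen. C4 bears the trimethylsilylmethyl group, whose methylene carbon links the silicon to the ring. C6 carries one hydrogen, and the ring's one carbon-carbon double bond joins it to C4. C8 is the carbonyl carbon, doubly bonded to its oxygen, and it stands between C6 and C3. So the carbon with the two methyl groups is bonded to both the carbonyl carbon and the carbon that bears the silyl side chain.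

Now, what changes when you read the labels across the arrow? C8-C3 breaks, and with it the ring is gone. C8-C6 rises to a double bond, so C8 now bears two double bonds, one to its oxygen and one to C6: this is the ketene end of the open chain. C4-C3 rises to a double bond, so C3, with its two methyl groups, is now an alkene carbon. C6-C4 drops to a single bond, and this bond links the two new double-bonded units. C6 still carries its hydrogen, and C4 still carries the trimethylsilylmethyl group. Does any atom enter or leave? None does: reactant and product are isomers.

Both barriers count from the reactant at its lowest located minimum, at B3LYP-D3(BJ)/def2-SVP in the gas phase, with geometries and harmonic frequencies of that level; in this class one molecule passes through the saddle point.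

Zero-point energy is what a molecule's vibrations keep at absolute zero; a barrier takes in its change from starting point to saddle point.

This reaction's barrier: 28.2 kcal/mol in electronic energy, 26.5 kcal/mol with zero-point energy; the correction is -1.7 kcal/mol.

Four in five of 606 counted reactions of the class show a correction from -1.9 kcal/mol to -1.5 kcal/mol, median -1.7 kcal/mol.

A margin of 0.2 kcal/mol around the electronic barrier less 1.7 kcal/mol took in at least four in five of these reactions: keep it for a further reaction.

28.2 kcal/mol less 1.7 kcal/mol leaves 26.5 kcal/mol; computed: 26.5 kcal/mol; the gap, 0.0 kcal/mol, lies inside the margin.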